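The methoxymethyl member: `C[c:11]1[n:6][cH:8][cH:7][n:1][n:10]1.COC[C:9](C)=[CH2:5]>>COC[C@:9]1(C)[C@@:11]2(C)[N:6]=[CH:8][C@H:7]([N:1]=[N:10]2)[CH2:5]1`. The methyl member: `C[c:11]1[n:6][cH:8][cH:7][n:1][n:10]1.C[C:9](C)=[CH2:5]>>C[C@:11]12[N:6]=[CH:8][C@H:7]([N:1]=[N:10]1)[CH2:5][C:9]2(C)C`. The pair shown is made of two reactions of a single class: each time, from left to right as drawn, a Diels-Alder reaction of an azine with an alkene or allene.

One swap separates the two: the methoxymethyl member carries a methoxymethyl group on C9 where the methyl member carries a methyl group. Left-hand side, in both: two separate molecules, an azine and an alkene. The azine is a six-membered aromatic ring of C11, N6, C8, C7, N1 and N10, with a methyl group on C11. The alkene has its methylene end, C5, double-bonded to C9. Right-hand side, in both: one molecule, a bicycle with C11 and C7 as bridgeheads, joined by three two-atom bridges, N6-C8, N10-N1 and C9-C5. Two bonds form, C11-C9 and C7-C5. No bond is lost outright as drawn; C9-C5 drops to a single bond. In the ring, C11-N10, C11-N6, N1-C7 and C8-C7 each drops to a single bond, N10-N1 rises to a double bond, and N6-C8 rises to a double bond. The changed group sits directly on C9, an atom whose bonds change: on the left an alkene carbon, on the right a bridge carbon bonded to C11 and C5. In the methoxymethyl member, the group's oxygen is two bonds from C9.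

Two reaction energies within 1.0 kcal/mol of each other are too close to call; otherwise the more negative one is named as the lower; neither the level nor the medium changes: each number is a reaction energy at B3LYP-D3(BJ)/def2-SVP in the gas phase; one definition serves both members: right-hand side less left-hand side, taken between the separate, relaxed molecules of the two sides; the structures of reactants and products were optimised once, at B3LYP-D3(BJ)/def2-SVP, and their harmonic frequencies come from that level too; the conditions behind a free energy are an ideal gas at 1 atm for each molecule, and 298.15 K; where two molecules become one, the free motion of two is traded for vibration in one, and the entropy so lost puts the reaction energy in free energy above the electronic one. In electronic energy the reaction energy of the methoxymethyl member is -12.7 kcal/mol and that of the methyl member -11.2 kcal/mol; the two differ by 1.5 kcal/mol, with the methoxymethyl member the lower. The reaction energies in free energy are 6.9 kcal/mol (the methoxymethyl member) and 8.2 kcal/mol (the methyl member): the methoxymethyl member is lower in reaction energy by 1.3 kcal/mol. The difference, the methyl member's reaction energy less the methoxymethyl member's, is what a formal exchange would cost or give: the methyl member's reaction forwards together with the methoxymethyl member's backwards. As the kind of energy changes, the methoxymethyl member's reaction energy shifts by +19.6 kcal/mol, the methyl member's by +19.4 kcal/mol; the difference was +1.5 kcal/mol and becomes +1.3 kcal/mol: a change of 0.2 kcal/mol. For this class the count runs over 319 pairs, which draw on 277 reactions: one reaction energy shifts by 18.9 kcal/mol and a pair's difference by 0.6 kcal/mol (median sizes); in eight pairs out of ten the difference changes by 1.1 kcal/mol at most; 233 pairs can be ranked in electronic energy, and in free energy the ranking is unchanged in 213, reversed in none and lost, as too close, in 20; this pair is one of the pairs counted for the class. For one more pair from the class, estimate the difference in free energy by the one in electronic energy; eight times out of ten the two lie within 1.1 kcal/mol; of the 233 ranked pairs the ranking survives in 213; for a single reaction energy the median shift is 18.9 kcal/mol: at least twice a difference's 0.6 kcal/mol; the 1.1 kcal/mol reflects how the differences scatter, not how accurate the harmonic treatment is. This pair's own difference changes by 0.2 kcal/mol between the two settings, within the rule's 1.1 kcal/mol; the methoxymethyl member stays the lower member, in electronic energy and in free energy.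

How often such an estimate holds was counted on some computed cases of the class; for further cases it may hold less often.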